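In `CC1(CC#N)CC[C:4](=[O+:7][O-:3])[CH2:8]C1>>C[C@]1(CC#N)CC[C:4]([O:7][OH:3])=[CH:8]C1` the bonds to be made and broken are H8-O3, which forms, and H8-C8, which breaks. The step drawn here, read from left to right, is a 1,4-shift of a hydrogen from the syn alkyl group of a carbonyl oxide to its end oxygen. The reactant is a carbonyl oxide built on a six-membered carbocycle: the ring atom C4 carries a double bond to O7, and O7 is bonded to the end oxygen O3. As drawn, O7 bears a formal positive charge and O3 a formal negative charge. C8, a ring neighbour of C4, is a methylene carbon holding H8 and a second hydrogen. The ring atom opposite C4 carries a methyl group and a cyanomethyl group. The product is a neutral cyclohexene with a hydroperoxy group on C4. H8 passes from C8 to O3, which becomes the hydroxyl oxygen of that group. C8-C4 rises to a double bond inside the ring, and C8 carries one hydrogen on the product side. C4-O7 drops to a single bond, and O7 now links C4 to O3. The carbon bearing the methyl and cyanomethyl groups is drawn with no stereo mark on the left and with a defined configuration on the right, where the ring double bond lies in one of its two ring arms. A reaction energy is the difference between the reactant and the product, each at its lowest located minimum; the comparison is of electronic energies in the gas phase; the geometries come from B3LYP-D3(BJ)/def2-SVP and stay the same at both levels. From M06-2X/def2-TZVP to ωB97M-V/def2-TZVP this step's reaction energy goes from -24.4 kcal/mol to -22.7 kcal/mol: a shift of +1.7 kcal/mol. Among the 63 steps counted for this class, the shift has a median of +1.7 kcal/mol, eight of ten from +1.3 kcal/mol to +2.2 kcal/mol; this step is not among those counted; it lies inside that span. With a further step of this class in hand, the class's rule gives that step's reaction energy at ωB97M-V/def2-TZVP as the one at M06-2X/def2-TZVP plus 1.7 kcal/mol, allowing 0.5 kcal/mol (how far that span reaches from its median); it is the shift's spread that the margin measures: how near either level comes to the true value is another matter. On this step -24.4 kcal/mol plus 1.7 kcal/mol gives -22.7 kcal/mol, which is the value computed at ωB97M-V/def2-TZVP to the tenth; the rule aside, 1.7 kcal/mol separates the value at M06-2X/def2-TZVP from the value at ωB97M-V/def2-TZVP.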